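In `CO[B:9](OC)[CH2:5][C:3]#[C:1]c1ccco1.[CH2:4]=[O:6]>>CO[B:9](OC)[O:6][CH2:4][C:1](c1ccco1)=[C:3]=[CH2:5]`, C1-C4 and B9-O6 have to be made and C5-B9 has to be broken, but what exactly stands on each side of this step?

As drawn, from left to right, this step is a propargylboration of an aldehyde, in which the far end of the triple bond takes the carbonyl carbon over a ring of six.

Let us take the left side molecule by molecule. One of the two, `CO[B:9]([CH2:5][C:3]#[C:1]c1ccco1)OC`, holds the boron: B9 carries two methoxy groups, and its bond to carbon runs to C5, a methylene carbon. C5 is attached to C3, and C3 is joined to C1 by a triple bond. A furan ring sits on C1, attached through the ring carbon beside the ring oxygen. The other molecule, `[CH2:4]=[O:6]`, is formaldehyde, the simplest aldehyde, with C4 as its carbon and O6 as its oxygen, the two joined by a double bond.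

The right side is a single molecule, `[CH2:5]=[C:3]=[C:1]([CH2:4][O:6][B:9](OC)OC)c1ccco1`. Start at the carbon skeleton. C3-C5, a single bond on the left, rises to a double bond. C1-C3, a triple bond on the left, stands as a double bond on the right. C1, C3 and C5 now make up an allene, and C5 is its methylene end, with boron gone from it. C1 is the allene's other end, and it bears the furan ring and the new methylene group C4. O6-C4 drops to a single bond. O6 bridges C4 and B9, and B9 is bonded to three oxygens: O6 and the two of the methoxy groups.

A reaction energy here is the product side's energy less the reactant side's, taken between the separate, relaxed molecules of the two sides; a single level serves throughout, B3LYP-D3(BJ)/def2-SVP in the gas phase, for geometries and harmonic frequencies too; in this class two molecules become one.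

The correction of this step is +4.1 kcal/mol: its reaction energy is -51.4 kcal/mol in electronic energy and -47.3 kcal/mol with zero-point energy.

The correction is a change in zero-point energy, the energy that every vibration keeps even at absolute zero: two molecules end as one, so free motion has turned into further vibrations, and the product side holds more zero-point energy.

Class aside, over 22,029 computed steps in which two molecules become one, none larger than 28 non-hydrogen atoms, the median of the corrections is +4.5 kcal/mol and four in five fall between +3.4 kcal/mol and +5.6 kcal/mol; where no class is known, add 4.5 kcal/mol to the electronic reaction energy and keep a margin of 1.1 kcal/mol. That margin comes from the classes counted, most of them cycloadditions, and holds less often outside them.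

Among 34 counted steps of this class the median correction is +3.6 kcal/mol; +3.1 kcal/mol to +4.2 kcal/mol holds four in five; this step lies inside that range.

The reaction energy with zero-point energy of a further step of this class is estimated by its electronic reaction energy plus 3.6 kcal/mol, the margin being 0.6 kcal/mol (how far that range reaches from its median); the margins told here describe the correction's spread, not the reaction energy's accuracy.

Here the rule by the count of molecules yields -46.9 kcal/mol and the calculation -47.3 kcal/mol: a gap of 0.4 kcal/mol, inside that rule's margin of 1.1 kcal/mol.

The class's rule, worked likewise: -51.4 kcal/mol plus 3.6 kcal/mol gives -47.8 kcal/mol, 0.5 kcal/mol from the computed -47.3 kcal/mol, inside the class's margin of 0.6 kcal/mol; here the coarser rule comes nearer.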